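I start with the drawing, atom by atom. The step reads `[CH3:5][OH:3].C/[N:8]=[CH:9]/CCc1ccccc1>>[CH2:5]=[O:3].C[NH:8][CH2:9]CCc1ccccc1`. On the left, C5 is a methyl carbon that carries the hydroxyl oxygen O3, and O3 carries H3. In the partner, N8 bears a methyl group. C9 bears one hydrogen and a two-carbon chain that ends in a phenyl ring. The drawing tells me what must change. H5-C9 and H3-N8 form. H5-C5 and O3-H3 break. C9-N8 drops to a single bond, and C5-O3 rises to a double bond. As drawn, from left to right, this step is an uncatalysed transfer of two hydrogens from an alcohol to an imine.

Now the energies. The saddle point and the minima on both sides were optimised at B3LYP-D3(BJ)/def2-SVP. Every other level here is a single point on those geometries. The level is B3LYP-D3(BJ)/def2-SVP in the gas phase and the energies are given in electronic energy, unless something else is named; a barrier is counted from the separated molecules. I have two questions to carry through. How high is the barrier at each level, and what does the reaction energy come to?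

I begin at the level of the optimisation. The calculation gives a barrier in electronic energy above the separated molecules at B3LYP-D3(BJ)/def2-SVP in the gas phase that comes to 18.4 kcal/mol. The step carries a reaction energy in electronic energy between the separate, relaxed molecules of the two sides at B3LYP-D3(BJ)/def2-SVP in the gas phase that comes to -0.9 kcal/mol. That is my reference pair.

Next I keep the functional and change the basis set. What comes out at B3LYP-D3(BJ)/6-31G(d)? I write down a barrier in electronic energy above the separated molecules at B3LYP-D3(BJ)/6-31G(d)//B3LYP-D3(BJ)/def2-SVP in the gas phase that comes to 20.6 kcal/mol. In electronic energy in the gas phase, the change from B3LYP-D3(BJ)/def2-SVP to B3LYP-D3(BJ)/6-31G(d)//B3LYP-D3(BJ)/def2-SVP raises the barrier, counted from the separated molecules, by 2.3 kcal/mol. Beside it stands a reaction energy in electronic energy between the separate, relaxed molecules of the two sides at B3LYP-D3(BJ)/6-31G(d)//B3LYP-D3(BJ)/def2-SVP in the gas phase that comes to -0.4 kcal/mol.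

I move on to a second functional. What does PBE0-D3(BJ)/def2-SVP give? Here I have a barrier in electronic energy above the separated molecules at PBE0-D3(BJ)/def2-SVP//B3LYP-D3(BJ)/def2-SVP in the gas phase that comes to 17.1 kcal/mol. In electronic energy in the gas phase, the change from B3LYP-D3(BJ)/def2-SVP to PBE0-D3(BJ)/def2-SVP//B3LYP-D3(BJ)/def2-SVP lowers the barrier, counted from the separated molecules, by 1.2 kcal/mol. With it goes a reaction energy in electronic energy between the separate, relaxed molecules of the two sides at PBE0-D3(BJ)/def2-SVP//B3LYP-D3(BJ)/def2-SVP in the gas phase that comes to -0.9 kcal/mol.

I stay with this functional and change its basis set. What does PBE0-D3(BJ)/def2-TZVP give? The computed value is a barrier in electronic energy above the separated molecules at PBE0-D3(BJ)/def2-TZVP//B3LYP-D3(BJ)/def2-SVP in the gas phase that comes to 21.6 kcal/mol. In electronic energy in the gas phase, the change from B3LYP-D3(BJ)/def2-SVP to PBE0-D3(BJ)/def2-TZVP//B3LYP-D3(BJ)/def2-SVP raises the barrier, counted from the separated molecules, by 3.2 kcal/mol. I note a reaction energy in electronic energy between the separate, relaxed molecules of the two sides at PBE0-D3(BJ)/def2-TZVP//B3LYP-D3(BJ)/def2-SVP in the gas phase that comes to 1.8 kcal/mol.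

Two levels remain, and I take them one at a time. What about M06-2X/def2-TZVP? This one yields a barrier in electronic energy above the separated molecules at M06-2X/def2-TZVP//B3LYP-D3(BJ)/def2-SVP in the gas phase that comes to 28.8 kcal/mol. In electronic energy in the gas phase, the change from B3LYP-D3(BJ)/def2-SVP to M06-2X/def2-TZVP//B3LYP-D3(BJ)/def2-SVP raises the barrier, counted from the separated molecules, by 10.5 kcal/mol. Its partner is a reaction energy in electronic energy between the separate, relaxed molecules of the two sides at M06-2X/def2-TZVP//B3LYP-D3(BJ)/def2-SVP in the gas phase that comes to 2.3 kcal/mol.

Last question: what does ωB97M-V/def2-TZVP give? My final entry is a barrier in electronic energy above the separated molecules at ωB97M-V/def2-TZVP//B3LYP-D3(BJ)/def2-SVP in the gas phase that comes to 28.8 kcal/mol. In electronic energy in the gas phase, the change from B3LYP-D3(BJ)/def2-SVP to ωB97M-V/def2-TZVP//B3LYP-D3(BJ)/def2-SVP raises the barrier, counted from the separated molecules, by 10.4 kcal/mol. The list closes with a reaction energy in electronic energy between the separate, relaxed molecules of the two sides at ωB97M-V/def2-TZVP//B3LYP-D3(BJ)/def2-SVP in the gas phase that comes to 1.1 kcal/mol.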